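Let us put the step on the board and read it slowly: `C1N(c2n[c:6]([Cl:5])cc(NC)n2)CCN(C)C1.C1[NH:2]CCC1>>c1(N2CCN(CC2)C)n[c:6](cc(n1)NC)[NH+:2]1CCCC1.[Cl-:5]`. As drawn, the step is an attack of a neutral amine at a heteroaryl carbon that bears chlorine.

At first sight the forecaster judged the substrate to be deactivated, because the methylamino and methylpiperazinyl groups should push electron density into the ring and make it a poor electrophile. Let us hear the forecaster out before we look at any number, and keep the drawing beside us while we do. Two bonds change: C6-N2 forms and C6-Cl5 breaks. In the product N2 bears a formal positive charge and its hydrogen, and the chlorine stands apart as chloride.

The forecaster argued that the gas phase was the larger problem. A neutral amine and a neutral ring would have to develop an ammonium centre and a departing chloride with nothing around them to relieve the charge separation. It pictured the only relief as internal, with the attacking nitrogen's hydrogen leaning toward the departing chloride. The forecaster reasoned that a free-energy cost for bringing two molecules together should come on top of the electronic barrier. It reasoned that the poor ring would force the nitrogen to bind fairly fully before chloride loss could relieve the charge. So C6-N2 should be fairly short at the saddle point. C6-Cl5 should be clearly stretched, and the chloride should be held by that hydrogen contact.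

Now we turn to the calculation. Values are gas-phase free energy (298 K and 1 atm, low modes after Grimme), counted from the isolated molecules. A neural network potential named OrbMol v2 yielded geometries and energies.

For the step as drawn, the calculation yields a 31.3 kcal/mol barrier. The blind guess of 40.0 kcal/mol for the barrier lies 8.7 kcal/mol over the calculated value. One starting conformer stands behind the barrier.

Next we ask how far each bond has changed. Charges and Wiberg bond orders are from GFN2-xTB. The two changing bonds show C6-N2 with a bond order of 0.54 in the transition structure and C6-Cl5 with a bond order of 0.75. Across the two molecules, the pyrrolidine has given up electron density at the saddle point, and the substrate has taken up electron density at the transition state.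

Two reference lengths belong on the board now: C6-Cl5 measuring 1.74 Å at the start of the path and C6-N2 measuring 1.45 Å at the product end of the path. With those written down, we look at the forming bond, and the computed structure shows C6-N2 measuring 1.74 Å at the saddle point. The forecast of 1.68 Å for C6-N2 is 0.06 Å shorter than the calculated value. For the breaking bond we write down C6-Cl5 measuring 1.90 Å at the transition state. The guess of 2.30 Å for C6-Cl5 is 0.40 Å longer than the calculated value. The potential approximates ωB97M-V with def2-TZVPD. One shift fitted to DFT on similar steps lowered the energy of the saddle point by three tenths of a kcal/mol.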